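`c1ccc([C:8]#[N+:2][S-:4])cc1.C[C:1]#[C:7]CO>>C[c:1]1[c:8](-c2ccccc2)[n:2][s:4][c:7]1CO`

`Fc1ccccc1[C:8]#[N+:2][S-:4].C[C:1]#[C:7]CO>>C[c:1]1[c:8](-c2ccccc2F)[n:2][s:4][c:7]1CO`

The pair shown is made of two reactions of a single class: each time, from left to right as drawn, a 1,3-dipolar cycloaddition of a nitrile sulfide to an alkyne.

Same in both: the alkyne on the left-hand side, with a methyl group on C1, a hydroxymethyl group on C7 and the triple bond C1-C7. Its partner on the left-hand side is the nitrile sulfide, where C8 is triple-bonded to N2 and N2 is bonded to S4, with a formal plus on N2 and a formal minus on S4. The right-hand side of each reaction is one molecule without formal charges, a five-membered ring running C1, C8, N2, S4, C7 and back to C1. It has two bonds that the left-hand side lacks: C8-C1 forms and S4-C7 forms, and these close the ring. No bond is gone outright as drawn. C8-N2 and C1-C7 are drawn triple on the left-hand side and stand as ring bonds on the right-hand side.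

The changed group is the aryl group on C8. In the phenyl member it is a plain phenyl ring. In the 2-fluorophenyl member, the ring carbon next to the one bonded to C8 carries a fluorine in place of a hydrogen. On the left-hand side this group sits on C8, the nitrile sulfide carbon, an atom whose bonds change. On the right-hand side it sits on that atom still, now a ring atom between C1 and N2. The fluorine itself is further off: two carbons lie between it and C8, on both sides.

Lower means more negative or less positive, and a lower member is named only where the two differ by more than 1.0 kcal/mol; the four numbers rest on the structures optimised in the gas phase; the four reaction energies are electronic energies, computed at B3LYP-D3(BJ)/def2-SVP; right-hand side less left-hand side, taken between the separate, relaxed molecules of the two sides: that is either member's reaction energy.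

In the gas phase the reaction energy of the phenyl member is -76.6 kcal/mol and that of the 2-fluorophenyl member -77.9 kcal/mol: the 2-fluorophenyl member is lower in reaction energy by 1.3 kcal/mol.

In a conductor-like polarizable continuum model of acetonitrile, -73.5 kcal/mol is computed as the reaction energy of the phenyl member, -74.7 kcal/mol as that of the 2-fluorophenyl member; the difference comes to 1.2 kcal/mol, and the lower value belongs to the 2-fluorophenyl member.

The 2-fluorophenyl member's reaction energy less the phenyl member's equals the energy of an exchange on paper, in which the 2-fluorophenyl member's reaction runs forwards and the phenyl member's backwards.

The phenyl member's reaction energy shifts by +3.1 kcal/mol between the gas phase and the conductor-like model of acetonitrile; the 2-fluorophenyl member's shifts by +3.2 kcal/mol; the difference reads -1.3 kcal/mol in the gas phase and -1.2 kcal/mol in the conductor-like model of acetonitrile and so changes by 0.1 kcal/mol.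

For 434 counted pairs from 325 reactions of the class, a reaction energy shifts by 3.4 kcal/mol in the median, a difference by 0.4 kcal/mol (sizes only); eight in ten differences change by 0.9 kcal/mol at most; for the 229 pairs that can be ranked in the gas phase, the ranking in the conductor-like model of acetonitrile is the same in 196, reversed in 6 and too close to call in 27; this pair is one of the pairs counted for the class.

In the case of one more pair from this class, the difference in the gas phase is kept as the estimate in the conductor-like model of acetonitrile, with 0.9 kcal/mol either way covering eight cases out of ten; the lower member stays the lower in 196 of 229 pairs that can be ranked; for a single reaction energy the median shift is 3.4 kcal/mol: at least twice a difference's 0.4 kcal/mol; the 0.9 kcal/mol reflects how the differences scatter, not how accurate the continuum model is.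

Carried over unchanged, this pair's difference would be off by 0.1 kcal/mol, within the 0.9 kcal/mol allowed; the 2-fluorophenyl member stays the lower member, in the gas phase and in the conductor-like model of acetonitrile.

How often such an estimate holds was counted on some computed cases of the class; for further cases it may hold less often.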